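Start at the reactant end of the path and take nothing on trust except the drawing: `CC(C)C[CH2:4][C:6][N:1](C)C>>CC(C)C/[CH:4]=[CH:6]\[N:1](C)C`. The step drawn here, read from left to right, is a 1,2-shift of hydrogen in a singlet carbene. So count the neighbours. In the reactant C6 has two, C4 and N1, and N1 carries two methyl groups besides. C4 holds H4, a second hydrogen and a methylene group that bears an isopropyl group. On the right of the arrow the former H4 is bonded to C6, and C4 and C6 share a double bond. Read that side with equal care: C6 there has three neighbours, C4, N1 and the former H4, and C4 has its methylene group, its second hydrogen and C6. The drawing therefore demands three things: H4-C6 forms, H4-C4 breaks, and C4-C6 rises to a double bond. One atom changes its partner, H4; apart from that move, every atom keeps its neighbours.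

A drawing speaks only for its two ends. The distances along the way, the place of the transition state, its height and the energy between the two ends have to come from the calculation, whose terms a sceptic wants stated openly. Unless something else is named, an energy here is an electronic energy at B3LYP-D3(BJ)/def2-SVP in the gas phase and a barrier is counted from the minimum at the reactant end of the path. By bond order is meant the Wiberg bond order in the IAO basis.

Look at H4, the atom that has to pass from C4 to C6. How long are H4-C6 and H4-C4 on the climb, and how high is the energy there? 28% into the stretch of the path in which the bonds change, the electronic energy at B3LYP-D3(BJ)/def2-SVP in the gas phase stands at 21.2 kcal/mol above the minimum at the reactant end of the path; H4-C6 is 1.52 Å long (bond order 0.17), H4-C4 is 1.18 Å long (0.73).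

Where does the transition state lie along the path? The transition state is reached at 53% of the stretch of the path in which the bonds change. How high is that saddle point? The calculation finds a barrier of 29.9 kcal/mol above the minimum at the reactant end of the path, in electronic energy at B3LYP-D3(BJ)/def2-SVP in the gas phase. Beside it stands a barrier of 32.2 kcal/mol above the minimum at the reactant end of the path, in electronic energy at ωB97M-V/def2-TZVP//B3LYP-D3(BJ)/def2-SVP in the gas phase. Is a saddle point there early or late, judged on H4-C6 and H4-C4? Early or late is judged here by the bond orders: on average the two forming and breaking bonds have come 50% of their way at the transition state (early under 40%, late over 60%), which makes it central; the place on the way, in per cent of the stretch, is a second measure. Along the path the bonds change in one stage.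

What is left of H4-C4 on the far slope, and how close does H4 now stand to C6? 95% into the stretch of the path in which the bonds change, the electronic energy at B3LYP-D3(BJ)/def2-SVP in the gas phase stands at 5.2 kcal/mol above the minimum at the reactant end of the path; H4-C6 is 1.13 Å long (bond order 0.87), H4-C4 is 1.73 Å long (0.06). The point at 95% of that stretch is not the path's end: its energy stands 37.9 kcal/mol above the minimum at the product end of the path. The calculation gives a -32.7 kcal/mol reaction energy between the minima at the two ends of the path, in electronic energy at B3LYP-D3(BJ)/def2-SVP in the gas phase.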